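We draw a ring of six atoms on the board, the reacting atoms at the saddle point of `N[N:4]=[CH2:7].C[NH:1][CH2:6]O>>C/[N:1]=[CH:6]/O.N[NH:4][CH3:7]`: N1, H1, C7, N4, H6 and C6. Now we read the two sides. On the left, N1 carries the methyl group and H1, and C6 carries the hydroxyl group and H6. The methylene carbon C7 is double-bonded to N4, which carries the amino group. Across the arrow, C7 holds the former H1 and N4 holds the former H6, so C7-H1 and N4-H6 are the two bonds that form, while H1-N1 and H6-C6 break. C6-N1 rises to a double bond, and C7-N4 drops to a single bond.

The saddle point and the minima on both sides are optimised at B3LYP-D3(BJ)/def2-SVP, and every other level on our board is a single point on those geometries. How high does this saddle point stand at each level? And how far apart do the levels put the two sides of the reaction?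

Before we write any number beside the ring, we fix one convention: energies are given in electronic energy at B3LYP-D3(BJ)/def2-SVP in the gas phase, unless something else is named, and a barrier is counted from the separated molecules. We start with a barrier in electronic energy above the separated molecules at B3LYP-D3(BJ)/def2-SVP in the gas phase that comes to 36.7 kcal/mol. The same structures then give a barrier in electronic energy above the separated molecules at B3LYP/def2-SVP//B3LYP-D3(BJ)/def2-SVP in the gas phase that comes to 42.2 kcal/mol. Next on the board comes a barrier in electronic energy above the separated molecules at M06-2X/def2-TZVP//B3LYP-D3(BJ)/def2-SVP in the gas phase that comes to 49.0 kcal/mol. The row closes with a barrier in electronic energy above the separated molecules at ωB97M-V/def2-TZVP//B3LYP-D3(BJ)/def2-SVP in the gas phase that comes to 49.2 kcal/mol.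

Now we turn to the two sides of the arrow, with `C/N=C/O` and `CNN` as the products. Our starting entry is a reaction energy in electronic energy between the separate, relaxed molecules of the two sides at B3LYP-D3(BJ)/def2-SVP in the gas phase that comes to -5.6 kcal/mol. Beside it we write a reaction energy in electronic energy between the separate, relaxed molecules of the two sides at B3LYP/def2-SVP//B3LYP-D3(BJ)/def2-SVP in the gas phase that comes to -5.8 kcal/mol. The third entry is a reaction energy in electronic energy between the separate, relaxed molecules of the two sides at M06-2X/def2-TZVP//B3LYP-D3(BJ)/def2-SVP in the gas phase that comes to -6.2 kcal/mol. The calculation ends this row with a reaction energy in electronic energy between the separate, relaxed molecules of the two sides at ωB97M-V/def2-TZVP//B3LYP-D3(BJ)/def2-SVP in the gas phase that comes to -6.6 kcal/mol.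

What separates each barrier from the one at the geometry's own level? We go along the row in the same sequence, beginning with the dispersion term: at B3LYP-D3(BJ)/def2-SVP, in electronic energy, the D3(BJ) dispersion term lowers the barrier, counted from the separated molecules, by 5.5 kcal/mol. At the next entry, in electronic energy in the gas phase, the change from B3LYP-D3(BJ)/def2-SVP to M06-2X/def2-TZVP//B3LYP-D3(BJ)/def2-SVP raises the barrier, counted from the separated molecules, by 12.3 kcal/mol. And at the end of the row, in electronic energy in the gas phase, the change from B3LYP-D3(BJ)/def2-SVP to ωB97M-V/def2-TZVP//B3LYP-D3(BJ)/def2-SVP raises the barrier, counted from the separated molecules, by 12.5 kcal/mol.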